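`[CH2:8]1[CH2:2][C@H:3]([CH2:4][N:5]([C:7](=[O:6])[C@H]2N(Cc3cc(ccc3)C#N)C(CC2)=O)[CH2:9]1)[CH2:1]NC(=O)OC(C)(C)C`

The part that moves is the ring C3-C4-N5-C9-C8-C2, made of five carbons and one nitrogen, in this molecule: `[CH2:8]1[CH2:2][C@H:3]([CH2:4][N:5]([C:7](=[O:6])[C@H]2N(Cc3cc(ccc3)C#N)C(CC2)=O)[CH2:9]1)[CH2:1]NC(=O)OC(C)(C)C`. No bond forms or breaks: this is a piperidine ring passing out of its chair. Every ring atom takes part in the folding, while the groups outside the ring ride along on it. Both geometries and energies are those of the neural network potential OrbMol v2. Of the ring atoms, C2, C4, C8 and C9 are methylenes, C3 is a stereocentre carrying one hydrogen, and N5 is an amide nitrogen. C4 and C9 flank N5, and C4 also links N5 to C3, placing the two substituted ring atoms one atom apart. C3 bears C1, a methylene whose nitrogen is capped as a tert-butyl carbamate. N5 bears C7, a carbonyl carbon with O6 on it. C7 leads on to a stereocentre in a five-membered lactam ring, whose nitrogen holds a benzyl group with a nitrile at the meta position.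

The drawing leaves several questions open. Where does C1 stand on the ring at the start? What shape does the ring reach? How far does the puckering go? How does the amide link at N5-C7 lie as the ring folds? What does the passage cost?

C1 on C3 is equatorial in the starting chair. From the chair the ring passes to a twist-boat. The total pucker of the ring moves from 0.56 Å through 0.61 Å at the transition state to 0.74 Å. At the transition state the twist about N5-C7 (zero when flat) comes to about 0°. The potential was built to copy ωB97M-V with def2-TZVPD. The cost can now be read at the three points, in the chair, at the transition state and in the twist-boat. The zero is the starting minimum, with gas-phase electronic energy, unless noted. The path from the chair crosses a saddle point 6.6 kcal/mol above the start in electronic energy, and the same passage carries a barrier of 7.3 kcal/mol in free energy at 298 K, low modes after Grimme. The path was followed from one starting conformer. The step ends 3.2 kcal/mol above its start in electronic energy. The twist-boat sits behind a barrier of 3.4 kcal/mol in electronic energy for the way back. In free energy at 298 K, end minus start is 3.2 kcal/mol. This is the first leg of a ring inversion; the way on to the other chair was not computed.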